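`CC(C)(C)[CH2:2]/[CH:11]=[CH:9]\[CH:4]=[CH:8]/[CH:6]=[CH2:5]>>CC(C)(C)/[CH:2]=[CH:11]/[CH:9]=[CH:4]\[CH:8]=[CH:6]/[CH3:5]`

`FC(F)(F)[CH2:2]/[CH:11]=[CH:9]\[CH:4]=[CH:8]/[CH:6]=[CH2:5]>>FC(F)(F)/[CH:2]=[CH:11]/[CH:9]=[CH:4]\[CH:8]=[CH:6]/[CH3:5]`

The pair shown is made of two reactions of a single class: from left to right as drawn, a [1,7]-sigmatropic hydrogen shift each time.

Both members share one chain of seven carbon atoms, in the sequence C2, C11, C9, C4, C8, C6, C5, and the same labels serve for each. On the left-hand side of the tert-butyl member and of the trifluoromethyl member stands an open-chain triene: C2 carries H2 and the varied group, the double bonds are C11-C9, C4-C8 and C6-C5, and C5 is a methylene end. On the right-hand side stands an isomeric open-chain triene with a methyl end at C5. The right-hand side has a bond that the left-hand side lacks: H2-C5 forms. H2-C2 breaks. C2-C11, C9-C4 and C8-C6 each rise to a double bond, and C11-C9, C4-C8 and C6-C5 each drop to a single bond. The one group that is changed stands on C2: a tert-butyl group in the tert-butyl member, a trifluoromethyl group in the trifluoromethyl member. On both sides of each reaction that group sits directly on C2, an atom whose bonds change. Six bonds of the chain separate C2 from C5.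

Only the medium changes; the reaction energies stay electronic and at B3LYP-D3(BJ)/def2-SVP; reaction energies are ranked with their signs, the more negative being the lower, and not ranked at 1.0 kcal/mol or less apart; in the solvent model no structure is relaxed again: reactants and products stand as optimised in the gas phase; both reaction energies are defined alike: the difference between the reactant and the product, each at its lowest located minimum, with the left-hand side subtracted.

Taken in the gas phase, the reaction energy is -2.5 kcal/mol in the tert-butyl member's case and -1.2 kcal/mol in the trifluoromethyl member's, so that the tert-butyl member lies 1.3 kcal/mol lower.

The tert-butyl member's reaction energy in a conductor-like polarizable continuum model of toluene amounts to -2.6 kcal/mol, the trifluoromethyl member's to -0.9 kcal/mol, so that the tert-butyl member lies 1.7 kcal/mol lower.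

The difference, the trifluoromethyl member's reaction energy less the tert-butyl member's, is itself a reaction energy: that of a formal exchange, the trifluoromethyl member's reaction run forwards and the tert-butyl member's run backwards.

The step from the gas phase to the conductor-like model of toluene changes the reaction energy of the tert-butyl member by -0.1 kcal/mol and that of the trifluoromethyl member by +0.3 kcal/mol; the difference reads +1.3 kcal/mol in the gas phase and +1.7 kcal/mol in the conductor-like model of toluene and so changes by 0.4 kcal/mol.

In this class, where 140 pairs of 63 reactions are counted, by size, reaction energies shift by 0.1 kcal/mol in the median and differences change by 0.1 kcal/mol; eight in ten differences change by no more than 0.3 kcal/mol; for the 90 pairs that can be ranked in the gas phase, the ranking in the conductor-like model of toluene is the same in 88, reversed in none and too close to call in 2; this pair is part of that count.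

If a further pair from the class is to be judged, the difference in the gas phase serves as the estimate in the conductor-like model of toluene, to within 0.3 kcal/mol eight times out of ten; in 88 of the 90 ranked pairs the lower member stays the same; single reaction energies are shifted no more than differences in this class: 0.1 kcal/mol against 0.1 kcal/mol in the median; the counts compare one setting with the other and give no verdict on the continuum model.

This pair: a change of 0.4 kcal/mol in the difference, outside the 0.3 kcal/mol that covers eight pairs in ten; and the tert-butyl member keeps the lower reaction energy from the gas phase to the conductor-like model of toluene.

How often such an estimate holds was counted on some computed cases of the class; for further cases it may hold less often.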